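Take the drawing, and look at what sits on and next to the reacting atoms: `CC[C:6](=[CH2:9])[CH:3]=[O:1].C1C[CH:2]=[CH:4]1>>CC[C:6]1=[CH:3][O:1][C@@H:2]2CC[C@@H:4]2[CH2:9]1`. As drawn, from left to right, this step is a hetero-Diels-Alder reaction of a heterodiene with an alkene. What does each molecule bring? The open-chain partner `[CH2:9]=[C:6]([CH:3]=[O:1])CC` is an aldehyde: O1 is double-bonded to C3, which carries one hydrogen and is joined to C6. C6 bears an ethyl group and a double bond to C9, a methylene end. These four atoms, O1, C3, C6 and C9, make up the heterodiene. The alkene is cyclobutene, `[CH:2]1=[CH:4]CC1`: C2 and C4 are its two doubly bonded carbons, each with one hydrogen and a ring methylene beside it. Which bonds change? Two new bonds form: C9-C4 joins the methylene end to one alkene carbon, and O1-C2 joins the oxygen to the other. C3-O1 drops to a single bond, C9-C6 drops to a single bond, C4-C2 drops to a single bond, and C6-C3 rises to a double bond. What is new in the product, `CC[C:6]1=[CH:3][O:1][C@@H:2]2CC[C@@H:4]2[CH2:9]1`? It has a six-membered ring holding one oxygen, fused to the four-membered ring at C4-C2. Measured from the separated molecules, the two barriers share one level, B3LYP-D3(BJ)/def2-SVP in the gas phase, which also gave geometries and harmonic frequencies; in this class two molecules meet at the saddle point. The energy that vibrations keep at absolute zero, the zero-point energy, differs between starting point and saddle point: that difference is added to the electronic barrier. With zero-point energy the barrier of this step reads 18.2 kcal/mol, in electronic energy 16.7 kcal/mol: they differ by the correction, +1.5 kcal/mol. 153 of this class's steps give a median correction of +1.7 kcal/mol; their middle four fifths span +1.4 kcal/mol to +2.0 kcal/mol; the step told here lies inside that range. An estimate for a further step of the class: its electronic barrier and 1.7 kcal/mol on top, give or take 0.3 kcal/mol; at least four counted steps in five bear that out. For this step the sum is 18.4 kcal/mol, the computed barrier 18.2 kcal/mol: a gap of 0.2 kcal/mol, inside the margin.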